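`FC(F)(F)C[C:6](CC(F)(F)F)=[O+:7][O-:5].C[OH:3]`

C6 carries two alike substituents, each a methylene carbon bearing a trifluoromethyl group, and it is doubly bonded to O7. O7 has a formal positive charge and is joined to O5, which has a formal negative charge. In the other molecule, O3 bears a methyl group and H3. The reaction as drawn is `FC(F)(F)C[C:6](CC(F)(F)F)=[O+:7][O-:5].C[OH:3]>>C[O:3][C:6](CC(F)(F)F)(CC(F)(F)F)[O:7][OH:5]`

The step drawn here, read from left to right, is an addition of the O-H bond of a single water or alcohol molecule across a carbonyl oxide, computed in the gas phase.

Which molecules stand on each side? The left side holds two separate molecules, the carbonyl oxide and methanol, each neutral overall. The right side holds one molecule, `COC(CC(F)(F)F)(CC(F)(F)F)OO`, which contains the atoms of both and has no formal charge on any atom.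

Which bonds are new, and which are gone? Two bonds are new on the product side: C6-O3 forms between the methanol oxygen and the central carbon of the carbonyl oxide, and O5-H3 forms at the terminal oxygen. One drawn bond is gone: O3-H3 breaks, and H3 passes from O3 to O5. C6-O7 drops to a single bond.

What surrounds the reacting atoms in the product? C6 bears four single bonds, to O3, to O7 and to the two methylene carbons. O3 links C6 to the methyl group. O5 is bonded to O7 and the former H3, and this end of the molecule is a hydroperoxy group.

All energies are electronic energies in the gas phase; only the level of the energy changes: the geometries are those of B3LYP-D3(BJ)/def2-SVP; by reaction energy is meant the difference between the separate, relaxed molecules of the two sides. From M06-2X/def2-TZVP to ωB97M-V/def2-TZVP this step's reaction energy goes from -51.7 kcal/mol to -49.8 kcal/mol; the shift is +1.9 kcal/mol. Among the 95 steps counted for this class, the shift has a median of +1.6 kcal/mol, eight of ten from +0.5 kcal/mol to +2.2 kcal/mol; this step is among those counted and lies inside that span. For a further step in this class, its reaction energy at M06-2X/def2-TZVP plus 1.6 kcal/mol stands for the one at ωB97M-V/def2-TZVP, usually to within 1.1 kcal/mol, as far as that span reaches from the median; the margin is on the shift between the two levels alone, not on how accurate either level is. For this step the rule yields -51.7 kcal/mol plus 1.6 kcal/mol, that is -50.1 kcal/mol; the value computed at ωB97M-V/def2-TZVP is -49.8 kcal/mol; the difference, 0.3 kcal/mol, is inside the margin.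

How often such an estimate holds was counted on some computed cases of the class; for further cases it may hold less often.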